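Look at what sits on the reacting atoms in `C1COC([CH2:9][OH:8])O1.CC/[CH:6]=[N:3]/C>>C1COC([CH:9]=[O:8])O1.CC[CH2:6][NH:3]C`. On the left, C9 bears the hydroxyl oxygen O8 and is joined to a carbon of a five-membered ring that holds two oxygens. On the imine, C6 carries an ethyl group and N3 carries a methyl group. What must change? You can read it off the drawing: H9-C9 breaks and O8-H8 breaks, while H9-C6 forms and H8-N3 forms. C9-O8 rises to a double bond, and C6-N3 drops to a single bond.

The step drawn here, read from left to right, is an uncatalysed transfer of two hydrogens from an alcohol to an imine.

What would you expect from these structures alone? The forecaster reasoned that the hydrogen on C9 should leave reluctantly for want of a strong electronic push. It thought the neighbouring ring would make that carbon a somewhat poorer hydrogen giver. The forecaster judged the imine carbon to be a reluctant receiver. The forecaster concluded that the step should be slow. For the reaction energy, the forecaster thought imine reduction a little more favourable than aldehyde reduction, so the step as drawn should run mildly downhill. The forecaster reasoned that the ring next to the new aldehyde group would trim that release to a small one.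

Now for the energies: the level is ωB97M-V/def2-TZVP//B3LYP-D3(BJ)/def2-SVP in the gas phase, the energies are given in electronic energy and a barrier is counted from the separated molecules, unless something else is named. How high is the climb, then? The calculation places it at a 28.7 kcal/mol barrier at ωB97M-V/def2-TZVP//B3LYP-D3(BJ)/def2-SVP in the gas phase, in electronic energy, above the separated molecules. The blind forecast of 40.0 kcal/mol for the barrier in electronic energy above the separated molecules at ωB97M-V/def2-TZVP//B3LYP-D3(BJ)/def2-SVP in the gas phase came out 11.3 kcal/mol too high.

But which energy do you mean when you say barrier? Take zero-point energy first: the step then has a 27.2 kcal/mol barrier at ωB97M-V/def2-TZVP//B3LYP-D3(BJ)/def2-SVP in the gas phase, in electronic energy with zero-point energy, above the separated molecules. Enthalpy comes next, with a 26.6 kcal/mol barrier at ωB97M-V/def2-TZVP//B3LYP-D3(BJ)/def2-SVP in the gas phase, in enthalpy, above the separated molecules. Free energy brings a 39.9 kcal/mol barrier at ωB97M-V/def2-TZVP//B3LYP-D3(BJ)/def2-SVP in the gas phase, in free energy (harmonic, 1 atm), above the separated molecules.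

The treatment of low modes after Grimme gives each vibration an entropy between that of a harmonic oscillator and that of a free rotor, closer to the rotor the softer the vibration, while zero-point energy and enthalpy stay harmonic. That treatment yields a 40.7 kcal/mol barrier at ωB97M-V/def2-TZVP//B3LYP-D3(BJ)/def2-SVP in the gas phase, in free energy (low modes after Grimme, 1 atm), above the separated molecules. What about the standard state? Change it and you find a 38.0 kcal/mol barrier at ωB97M-V/def2-TZVP//B3LYP-D3(BJ)/def2-SVP in the gas phase, in free energy (harmonic, 1 M), above the separated molecules. With the low modes treated after Grimme, the same change gives a 38.8 kcal/mol barrier at ωB97M-V/def2-TZVP//B3LYP-D3(BJ)/def2-SVP in the gas phase, in free energy (low modes after Grimme, 1 M), above the separated molecules.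

Now move the zero. Where else can you start the count? Start from the complex of the two partners, and you have a 37.6 kcal/mol barrier at ωB97M-V/def2-TZVP//B3LYP-D3(BJ)/def2-SVP in the gas phase, in electronic energy, above the complex of the two partners. Its free-energy counterpart is a 36.9 kcal/mol barrier at ωB97M-V/def2-TZVP//B3LYP-D3(BJ)/def2-SVP in the gas phase, in free energy (harmonic, 1 M), above the complex of the two partners.

Where does the step lead? The path shows a 7.8 kcal/mol reaction energy at ωB97M-V/def2-TZVP//B3LYP-D3(BJ)/def2-SVP in the gas phase, in electronic energy, between the minima at the two ends of the path. The molecules show a 3.6 kcal/mol reaction energy at ωB97M-V/def2-TZVP//B3LYP-D3(BJ)/def2-SVP in the gas phase, in electronic energy, between the separate, relaxed molecules of the two sides. The blind forecast of -4.0 kcal/mol for the reaction energy in electronic energy between the separate, relaxed molecules of the two sides at ωB97M-V/def2-TZVP//B3LYP-D3(BJ)/def2-SVP in the gas phase came out 7.6 kcal/mol too low.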